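`[CH2:7]=[N+:9]=[N-:5].C1CC[C:8](C2OCCO2)=[CH:1]C1`

What has to be known before anything is compared? One position varies, the group on C8, and four groups are tried there: 1,3-dioxolan-2-yl, methoxymethyl, ethoxy and cyclopropyl. The reaction is of one kind throughout, and for the 1,3-dioxolan-2-yl member it runs `[CH2:7]=[N+:9]=[N-:5].C1CC[C:8](C2OCCO2)=[CH:1]C1>>C1CC[C@:8]2(C3OCCO3)[CH2:7][N:9]=[N:5][C@@H:1]2C1`.

Read the drawing atom by atom. The three-atom chain of `[CH2:7]=[N+:9]=[N-:5]` has C7 at one end, N5 at the other and N9 in the middle. The carbon-carbon double bond of the six-membered ring joins C8 to C1, and C1 carries a hydrogen. Two bonds form, C7-C8 and N5-C1, and the reacting atoms form a ring of five atoms at the transition state. C7-N9 drops to a single bond, and C8-C1 drops to a single bond.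

Where does the difference sit? Each group stands directly on C8, a carbon that takes up a new bond. Sorted by the atom bound to C8, the ethoxy group stands apart: an oxygen is attached there. The other three attach through carbon. Among those, the 1,3-dioxolan-2-yl group has a carbon bearing two ring oxygens, the methoxymethyl group a methylene carbon bearing one oxygen, and the cyclopropyl group a carbon of a three-membered ring, with no oxygen in the group.

Three things remain open. How high is the barrier for each group? What does the transition state look like? And what else changes from group to group along with the barrier?

A barrier needs a convention: what follows is electronic energy at ωB97M-V/def2-TZVP on geometries from B3LYP-D3(BJ)/def2-SVP in the gas phase, with each barrier counted from the separated molecules, wherever nothing else is named. From the calculation, in rising order of the barrier in electronic energy above the separated molecules at ωB97M-V/def2-TZVP//B3LYP-D3(BJ)/def2-SVP in the gas phase: the 1,3-dioxolan-2-yl member, 18.6 kcal/mol; the methoxymethyl member, 20.8 kcal/mol, and the cyclopropyl member, 20.9 kcal/mol, about the same; the ethoxy member, 25.8 kcal/mol. Between those values lies a range of 7.2 kcal/mol between the lowest and the highest value of the barrier in electronic energy above the separated molecules at ωB97M-V/def2-TZVP//B3LYP-D3(BJ)/def2-SVP in the gas phase in the series.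

A measure has to be agreed before bonds are compared: bond orders are Wiberg bond orders in the IAO basis, at B3LYP-D3(BJ)/def2-SVP. The next thing to know is where the saddle point lies on the path: the transition state is early in all four members. What do C7-C8 and N5-C1 do in the 1,3-dioxolan-2-yl member? There, C7-C8 stands at 36% of its change in bond order at the transition state of the 1,3-dioxolan-2-yl member, and N5-C1 stands at 32% of its change in bond order. In that structure, C7-C8 and N5-C1 are about equally far along at the transition state of the 1,3-dioxolan-2-yl member. The remaining three groups need one figure each: on average the two forming bonds stand at 35% of their change in bond order at the transition state of the methoxymethyl member; on average the two forming bonds stand at 36% of their change in bond order at the transition state of the ethoxy member; on average the two forming bonds stand at 35% of their change in bond order at the transition state of the cyclopropyl member.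

How evenly do the bonds change? The optimised structures carry a synchronicity of 0.93 at the transition state of the 1,3-dioxolan-2-yl member and a synchronicity of 0.93 at the transition state of the methoxymethyl member. Beside them stand a synchronicity of 0.92 at the transition state of the ethoxy member and a synchronicity of 0.92 at the transition state of the cyclopropyl member.

One quantity is still open: the energy between the two sides of the reaction as a whole. Computed for the same four members, in rising order of the reaction energy in electronic energy between the separate, relaxed molecules of the two sides at ωB97M-V/def2-TZVP//B3LYP-D3(BJ)/def2-SVP in the gas phase: the 1,3-dioxolan-2-yl member, -38.7 kcal/mol; the methoxymethyl member, -37.3 kcal/mol, and the cyclopropyl member, -37.0 kcal/mol, about the same; the ethoxy member, -33.6 kcal/mol.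

Does the reaction energy go along with the barrier here?

Among the four members, in every pair that differs in both, the lower barrier in electronic energy above the separated molecules at ωB97M-V/def2-TZVP//B3LYP-D3(BJ)/def2-SVP in the gas phase goes with the lower reaction energy between the separate, relaxed molecules of the two sides.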